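Student: When someone quotes "the barrier" of this step, which number is that?

Tutor: Let us begin with the drawing, `COC[C-:10]([N+:4]#[C:7]C)[CH:8]=[C:3](C)[CH3:5]>>COC[C:10](/[N:4]=[CH:7]/C)=[CH:8]/[C:3](C)=[CH2:5]`. On the left, C10 carries three groups: a methoxymethyl group, N4 and the vinyl carbon C8. N4 is triply bound to C7, and C7 bears a methyl group. The formal charges sit side by side, plus on N4 and minus on C10. At the far end of the vinyl group, C3 carries two methyl groups, and one of them is C5, which holds H5. On the right, the former H5 sits on C7. The H5-C7 bond forms and the H5-C5 bond breaks. C5-C3 rises to a double bond, C8-C10 rises to a double bond, N4-C7 drops to a double bond, and C3-C8 drops to a single bond.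

The step drawn here, read from left to right, is a [1,6] shift of hydrogen from a methyl group, cis to the dipole on the far carbon of the vinyl group, to the nitrile carbon of a C-vinyl nitrile ylide, giving a 2-azatriene.

Three questions are open now. How high is the saddle point above the reactant? Does that height stay the same from one kind of energy to the next? And from which minimum does the count start?

To put a figure on the height, we need a convention: unless something else is named, an energy here is an electronic energy at ωB97M-V/def2-TZVP on geometries from B3LYP-D3(BJ)/def2-SVP in the gas phase and a barrier is counted from the reactant at its lowest located minimum. On that convention the step has a 13.9 kcal/mol barrier at ωB97M-V/def2-TZVP//B3LYP-D3(BJ)/def2-SVP in the gas phase, in electronic energy, above the reactant at its lowest located minimum.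

Now the kinds of energy, one at a time. Zero-point energy is the energy of vibration that a molecule keeps even in its lowest state. With that term in place, the step has a 10.8 kcal/mol barrier at ωB97M-V/def2-TZVP//B3LYP-D3(BJ)/def2-SVP in the gas phase, in electronic energy with zero-point energy, above the reactant at its lowest located minimum. Enthalpy is the next kind, and for it the calculation assigns the step a 10.2 kcal/mol barrier at ωB97M-V/def2-TZVP//B3LYP-D3(BJ)/def2-SVP in the gas phase, in enthalpy, above the reactant at its lowest located minimum. Free energy comes next, where the step shows an 11.6 kcal/mol barrier at ωB97M-V/def2-TZVP//B3LYP-D3(BJ)/def2-SVP in the gas phase, in free energy (harmonic, 1 atm), above the reactant at its lowest located minimum. Low modes can be handled in a separate way, and that treatment brings an 11.4 kcal/mol barrier at ωB97M-V/def2-TZVP//B3LYP-D3(BJ)/def2-SVP in the gas phase, in free energy (low modes after Grimme, 1 atm), above the reactant at its lowest located minimum. The standard state is the remaining choice. Harmonic free energy at the other standard state gives an 11.6 kcal/mol barrier at ωB97M-V/def2-TZVP//B3LYP-D3(BJ)/def2-SVP in the gas phase, in free energy (harmonic, 1 M), above the reactant at its lowest located minimum. With the low modes treated as before, the step has an 11.4 kcal/mol barrier at ωB97M-V/def2-TZVP//B3LYP-D3(BJ)/def2-SVP in the gas phase, in free energy (low modes after Grimme, 1 M), above the reactant at its lowest located minimum.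

The count needs a zero too. One molecule reacts here, so there are no two partners and no complex to weigh. All the figures above start from the reactant at its lowest located minimum. The minimum at the reactant end of the path is a starting point of its own. Counted from it, the step has a 14.8 kcal/mol barrier at ωB97M-V/def2-TZVP//B3LYP-D3(BJ)/def2-SVP in the gas phase, in electronic energy, above the minimum at the reactant end of the path.

Where does the step lead? It leads to `C=C(C)/C=C(COC)\N=C\C`. The step has a reaction energy of -23.2 kcal/mol at ωB97M-V/def2-TZVP//B3LYP-D3(BJ)/def2-SVP in the gas phase, in electronic energy, between the minima at the two ends of the path. The path shows a reaction energy of -17.5 kcal/mol at B3LYP-D3(BJ)/def2-SVP in the gas phase, in electronic energy, between the minima at the two ends of the path.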